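The bonds to watch in `CN(C)[C:9](=[S:8])[O:3][CH2:2]/[CH:7]=[CH:4]/c1ccc(F)cc1>>CN(C)[C:9]([S:8][C@H:4](c1ccc(F)cc1)[CH:7]=[CH2:2])=[O:3]` are S8-C4 and O3-C2. S8-C4 has to form and O3-C2 has to break.

As drawn, from left to right, this step is a [3,3] rearrangement of an O-allylic thiono compound to the S-allylic thiolo compound, drawn as one step.

Reading along the chain of the reactant, O3 sits between C9 and the methylene carbon C2. C2 is joined to C7, and C7 carries a double bond to C4. C9 holds S8 by a double bond and also bears the dimethylamino group, while C4 bears the fluorophenyl ring. In the product, C4 holds the sulfur, the ring and a hydrogen, and a vinyl group hangs from it. C2-C7 rises to a double bond and C7-C4 drops to a single bond. On the other side, C9-O3 rises to a double bond and S8-C9 drops to a single bond.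

The drawing leaves the practical questions open. Does an intermediate lie between the two ends? Does the sulfur reach C4 while the oxygen still holds on to C2? How much does the step cost, and where does it end?

The path has a single stage. At the saddle point the reacting atoms form a ring of six atoms, in a chair. The saddle point shows lengths of 2.66 Å for S8-C4 and 1.95 Å for O3-C2 at the transition state. For scale, the two ends of the path have an O3-C2 distance of 1.44 Å at the reactant end of the path and an S8-C4 distance of 1.86 Å at the product end of the path.

To put a figure on progress, charges are IAO charges and bond orders are Wiberg bond orders in the IAO basis, at B3LYP-D3(BJ)/def2-SVP. How far has each bond come? S8-C4 has made 26% of its change in bond order at the transition state, and O3-C2 has made 57% of its change in bond order. Along the path S8-C4 lags behind O3-C2. On average the two forming and breaking bonds stand at 42% of their change in bond order at the transition state, and the saddle point is central. Around C9, the optimised structure has a bond order of 1.36 for C9-O3 at the transition state and a bond order of 1.27 for S8-C9. The three allyl carbons have a bond order of 1.40 for C2-C7 and a bond order of 1.47 for C7-C4.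

Does the oxygen pick up electrons as it leaves C2? O3 carries -0.33 e on O3 at the reactant end of the path and then -0.45 e on O3 at the transition state. And the sulfur? S8 carries -0.31 e on S8 at the reactant end of the path and then -0.27 e on S8 at the transition state.

Now the cost. Here the level is ωB97M-V/def2-TZVP//B3LYP-D3(BJ)/def2-SVP in the gas phase, energies are told in electronic energy and a barrier is measured from the minimum at the reactant end of the path, save where something else is named. On the geometries optimised at B3LYP-D3(BJ)/def2-SVP, the saddle point's and those of the minima on both sides, the barrier in electronic energy above the minimum at the reactant end of the path in the gas phase comes to 26.3 kcal/mol at B3LYP-D3(BJ)/def2-SVP, 33.2 kcal/mol at M06-2X/6-311+G(d,p), 35.2 kcal/mol at M06-2X/6-31G(d), 28.4 kcal/mol at PBE0-D3(BJ)/def2-TZVP and 32.3 kcal/mol at ωB97M-V/def2-TZVP.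

Does the choice of solvent change that climb? Going from the gas phase to a conductor-like polarizable continuum model of acetonitrile at B3LYP-D3(BJ)/def2-SVP, in electronic energy, lowers the barrier, counted from the reactant at its lowest located minimum, by 1.9 kcal/mol. In the other solvent, going from the gas phase to a conductor-like polarizable continuum model of toluene at B3LYP-D3(BJ)/def2-SVP, in electronic energy, moves the barrier, counted from the reactant at its lowest located minimum, by 1.0 kcal/mol: the two values count as about the same.

Where does the step end? The path closes with a reaction energy of -8.2 kcal/mol at ωB97M-V/def2-TZVP//B3LYP-D3(BJ)/def2-SVP in the gas phase, in electronic energy, between the minima at the two ends of the path.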